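In the nitrone `C=CC[N+:9](=[CH2:7])[O-:6]` the methylene carbon C7 carries only hydrogens, the oxygen O6 bears the formal negative charge, and the positively charged N9 between them holds an allyl group whose own double bond takes no part. In the alkene `C/[CH:2]=[CH:1]/C` each of the carbons C2 and C1 carries one methyl group, and the two methyl groups stand trans. To reach `C=CC[N:9]1[CH2:7][C@@H:2](C)[C@H:1](C)[O:6]1`, C7-C2 forms and O6-C1 forms, while C7-N9 drops to a single bond and C2-C1 drops to a single bond. The reacting atoms form a ring of five atoms at the transition state.

The forecaster reasoned that the unsubstituted C7 would make the nitrone an open and reactive partner. It thought the allyl group on N9 would act only as a remote alkyl substituent. The two methyl groups were expected to help the alkene donate into the dipole, but the forecaster judged that they would also get in the way of both new bonds. The barrier should therefore lie somewhat above that of a bare alkene. For the reaction energy, the forecaster argued that trading two pi bonds for two sigma bonds should release much energy, which it expected to be tempered slightly by the loss of conjugation in the nitrone.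

A convention is needed at this point: energies are given in electronic energy at ωB97M-V/def2-TZVP//B3LYP-D3(BJ)/def2-SVP in the gas phase, unless something else is named, and a barrier is counted from the separated molecules. The saddle point then stands as a 13.2 kcal/mol barrier in electronic energy above the separated molecules at ωB97M-V/def2-TZVP//B3LYP-D3(BJ)/def2-SVP in the gas phase. On the height of this climb, the blind forecast of 16.0 kcal/mol for the barrier in electronic energy above the separated molecules at ωB97M-V/def2-TZVP//B3LYP-D3(BJ)/def2-SVP in the gas phase came out 2.8 kcal/mol too high. The ring closure itself comes with a -35.6 kcal/mol reaction energy in electronic energy between the separate, relaxed molecules of the two sides at ωB97M-V/def2-TZVP//B3LYP-D3(BJ)/def2-SVP in the gas phase. The blind forecast of -35.0 kcal/mol for the reaction energy in electronic energy between the separate, relaxed molecules of the two sides at ωB97M-V/def2-TZVP//B3LYP-D3(BJ)/def2-SVP in the gas phase came out 0.6 kcal/mol too high, which counts as a hit.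

The same saddle point can be quoted in other kinds of energy. With vibrational ground states included, the calculation has a 14.9 kcal/mol barrier in electronic energy with zero-point energy above the separated molecules at ωB97M-V/def2-TZVP//B3LYP-D3(BJ)/def2-SVP in the gas phase. The enthalpy of activation is the difference in enthalpy between the transition state and the reactants, that is, the electronic energy with zero-point and thermal terms added on both sides. For this step it amounts to a 14.2 kcal/mol barrier in enthalpy above the separated molecules at ωB97M-V/def2-TZVP//B3LYP-D3(BJ)/def2-SVP in the gas phase. The next kind is a 27.4 kcal/mol barrier in free energy (harmonic, 1 atm) above the separated molecules at ωB97M-V/def2-TZVP//B3LYP-D3(BJ)/def2-SVP in the gas phase. Treating the low modes differently yields a 27.8 kcal/mol barrier in free energy (low modes after Grimme, 1 atm) above the separated molecules at ωB97M-V/def2-TZVP//B3LYP-D3(BJ)/def2-SVP in the gas phase. Changing the standard state as well leads to a 25.9 kcal/mol barrier in free energy (low modes after Grimme, 1 M) above the separated molecules at ωB97M-V/def2-TZVP//B3LYP-D3(BJ)/def2-SVP in the gas phase.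

The level of theory is the next setting: keeping the structures of the saddle point and of the minima on both sides as B3LYP-D3(BJ)/def2-SVP gave them, the barrier in electronic energy above the separated molecules in the gas phase is 8.0 kcal/mol at B3LYP-D3(BJ)/def2-SVP, 9.5 kcal/mol at M06-2X/6-31G(d), 12.6 kcal/mol at ωB97X-D/6-311+G(d,p), 14.6 kcal/mol at ωB97X-D/def2-TZVP and 13.2 kcal/mol at ωB97M-V/def2-TZVP. Measured against the geometry's own level, in electronic energy in the gas phase, the change from B3LYP-D3(BJ)/def2-SVP to ωB97X-D/def2-TZVP//B3LYP-D3(BJ)/def2-SVP raises the barrier, counted from the separated molecules, by 6.6 kcal/mol. The medium comes last. For the continuum of toluene, going from the gas phase to the SMD (solvation model based on density) continuum model of toluene at B3LYP-D3(BJ)/def2-SVP, in electronic energy, raises the barrier, counted from the separated molecules, by 1.8 kcal/mol. For acetonitrile, going from the gas phase to the SMD (solvation model based on density) continuum model of acetonitrile at B3LYP-D3(BJ)/def2-SVP, in electronic energy, raises the barrier, counted from the separated molecules, by 2.6 kcal/mol.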